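Study notes for later. Two drawings to keep open: `[H]/[C-:9]=[NH+:15]/[CH:8]1N[C:13](=C)[O:7]1>>[H]/[N:15]=[CH:9]/[C:13](=C)N[CH:8]=[O:7]` is the first reaction, and `C[CH:6](OC[C:12](O)=[O:11])[OH:5]>>C[C:6](OC[CH:12](O)[OH:11])=[O:5]` is the second reaction. Between the opening of the four-membered ring and the double hydrogen transfer from hemiacetal to acid, whose barrier stands higher, and is the answer the same in electronic energy and in free energy?

Left side of the first reaction: `[H]/[C-:9]=[NH+:15]/[CH:8]1N[C:13](=C)[O:7]1`. The core is a ring of four atoms: C8, an unlabelled nitrogen with one hydrogen on it, C13 and O7. C8 carries one hydrogen, and outside the ring it carries N15. C13 has a methylene end attached by a double bond, and inside the ring it is bonded to O7 and to the ring nitrogen. N15 has one hydrogen and a formal plus charge. A double bond joins it to C9, which has one hydrogen and a formal minus charge. The two charges sit on neighbouring atoms, and the molecule as a whole is neutral. Worth noting for later: counting off the drawing, there are seven heavy atoms (four carbons, two nitrogens, one oxygen) and six bonds to hydrogen, one each on C9, N15, C8 and the ring nitrogen and two on the methylene end.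

Right side: `[H]/[N:15]=[CH:9]/[C:13](=C)N[CH:8]=[O:7]`. The ring is gone and the molecule is an open chain. At one end sits an imine: N15 and C9 are still joined by a double bond, each with its one hydrogen, and neither atom has a formal charge now. C9 is attached to C13, which still has its methylene end and the unlabelled nitrogen. That nitrogen keeps its hydrogen and now carries a formyl group made of C8 and O7, so the other end of the chain is a formamide.

Reading the changes off the labels, there are four. C13-O7 breaks, and that opens the ring. C8-N15 breaks, and the side chain comes away from C8. C13-C9 forms, and the side chain is back on the molecule, now at C13. C8-O7 rises to a double bond, and C8 ends up as the carbonyl carbon of the formyl group. In short, the two-atom unit of N15 and C9 has changed its point of attachment, from N15 on C8 to C9 on C13. Every hydrogen stays on the atom that carried it on the left, and left and right have the same atoms: an isomerisation. New at the end: a carbon-carbon bond between two atoms that were unbonded, a carbonyl group, and a neutral imine in place of the charged pair.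

Left side of the second reaction: `C[CH:6](OC[C:12](O)=[O:11])[OH:5]`. C6 carries a methyl group, H6, a hydroxyl group made of O5 and H5, and an ether oxygen, so C6 is a hemiacetal carbon. The ether oxygen is bonded to a methylene group, and that methylene group is bonded to C12. C12 is the carbon of a carboxylic acid group, with a double bond to O11 and a single bond to an unlabelled hydroxyl group. Eight heavy atoms here (four carbons, four oxygens), with no ring and no formal charge. Bonds to hydrogen come to eight: three on the methyl group, two on the methylene group, one in the acid's hydroxyl group, plus H6 and H5.

Right side: `C[C:6](OC[CH:12](O)[OH:11])=[O:5]`. C6 now has the methyl group, the ether oxygen and O5 on a double bond, which makes that end an acetate ester. C12 now has the former H6, the unlabelled hydroxyl group and a second hydroxyl group made of O11 and the former H5: two hydroxyl groups on one carbon.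

Six changes this time. C6-H6 breaks and C12-H6 forms, which carries H6 from one end of the chain to the other. O5-H5 breaks and O11-H5 forms, which carries H5 between the two oxygens. C6-O5 rises to a double bond. C12-O11 drops to a single bond. At the transition state the reacting atoms form a ring of six atoms. The ether oxygen and the methylene group lie between the two reacting ends and keep all their bonds. Every heavy atom has the same heavy neighbours on the right as on the left. The hemiacetal end has become an ester, and the acid end has become a carbon with two hydroxyl groups.

Now the pair. One drawing starts from a ring with two formal charges, the other from an open chain with neither. Nitrogen appears in the first reaction, and the second reaction has oxygen as its sole heteroatom. In the ring opening the bonds between heavy atoms are what is rearranged; in the double hydrogen transfer two hydrogens travel between heavy atoms that keep their neighbours. Each drawing has the same atoms on its left and its right. Setting the two drawings side by side, in the second reaction a hydrogen is among the atoms whose bonds form or break, in the first reaction none is; both start from one molecule and end as one; the two are paired because their electronic barriers lie within 5.0 kcal/mol, their heavy atoms within three, they share no molecule and are not of one class.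

A new carbonyl group stands on the right of each drawing, a formyl group in the ring opening and an ester group in the double hydrogen transfer.

The level is ωB97M-V/def2-TZVP on geometries from B3LYP-D3(BJ)/def2-SVP in the gas phase throughout; each barrier is counted from the minimum at the reactant end of the path. A frequency calculation at B3LYP-D3(BJ)/def2-SVP gives the zero-point and thermal terms; the temperature is 298.15 K.

From electronic energy to free energy, the first reaction's barrier in kcal/mol reads 51.3 (electronic energy), 48.8 (zero-point energy added), 48.7 (enthalpy), 49.2 (free energy, harmonic, 1 atm), 49.2 (free energy, low modes after Grimme, 1 M).

The second reaction's barrier in kcal/mol: electronic energy 50.6; with zero-point energy 45.3; enthalpy 44.8; free energy (harmonic, 1 atm) 46.2; free energy (low modes after Grimme, 1 M) 45.9.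

One molecule stands on each side of each drawing. Moving the standard state from 1 atm to 1 M leaves both free-energy barriers as they are: in each reaction one species goes in and one saddle point comes out. Apart from the standard state, the last step moves the first reaction's barrier by about -0.1 and the second's by about -0.3 kcal/mol: the low modes' treatment after Grimme.

In electronic energy the two barriers lie within 1.0 kcal/mol of each other; in free energy (low modes after Grimme, 1 M) the first reaction's is the higher by 3.3 kcal/mol. Step by step, the first reaction's barrier less the second's changes by +2.8 with zero-point energy, by +0.4 on the way to enthalpy, by -0.9 on the way to free energy and by +0.3 kcal/mol in the last step: together +2.6 kcal/mol, from +0.7 kcal/mol in electronic energy to +3.3 kcal/mol in free energy (low modes after Grimme, 1 M); a plus raises the first reaction's barrier against the second's. The largest of the four parts is that of zero-point energy; in 74 of every 100 pairs of this kind (a hydrogen at the changing bonds in one reaction alone; both from one molecule to one) drawn as this one is, computed alike, in which one step leads at all, the same step leads; the parts of zero-point energy and of the step to free energy have opposite signs. Zero-point energy shifts the second reaction's barrier by -5.3 and the first reaction's by -2.5 kcal/mol; 2.8 kcal/mol lies between the two steps, and the lower one is the second reaction's.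

In the second reaction, C6-H6 is the bond from the hemiacetal carbon to its one hydrogen, and that carbon also carries the methyl group, the ether oxygen and O5. The first reaction has six modes above 2,500 cm-1 in the reactant and six at the saddle point; the second has eight and six; in both the first count equals the number of bonds to hydrogen atoms; the second reaction has two such modes fewer at its saddle point and two bonds to hydrogen that break, C6-H6 and O5-H5; the first reaction has none fewer and none that breaks. For the ring opening and the double hydrogen transfer, with the stretches of the bonds to hydrogen on one side and everything else on the other, the first reaction's zero-point step has +0.5 from the modes above 2,500 cm-1 and -3.0 kcal/mol from all other modes together, the second's -9.3 and +4.0 kcal/mol: the part of the modes above 2,500 cm-1 is the lower in the second reaction, by 9.8 kcal/mol. Here the ring opening and the double hydrogen transfer make one pair, and as in 79 of 100 pairs of this kind, the reaction with a hydrogen among the atoms whose bonds form or break has the lower zero-point step; this share is counted over all pairs of the kind, and asks only which zero-point step is the lower. The modes above 2,500 cm-1 are the stretches of the bonds to hydrogen; in the second reaction the two bonds to hydrogen that break have no such stretch at the saddle point, and these stretches' zero-point energy comes off the barrier; of the 9.8 kcal/mol that the modes above 2,500 cm-1 put between the two zero-point steps, all other modes together take back 7.0 kcal/mol.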